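Note to self: the bonds to make and break are read off `O=CNC[CH:4]([OH:8])[CH:9]=[O:7]>>O=CNC[C:4](=[O:8])[CH2:9][OH:7]`. In this step, as in every member of its class, a carbon-hydrogen bond forms, a hydrogen-oxygen bond forms, a carbon-hydrogen bond breaks, a hydrogen-oxygen bond breaks, a carbon-oxygen single bond becomes a double bond and a carbon-oxygen double bond becomes a single bond; the members are steps that start from one molecule, all from two public data sets and recomputed here. Membership goes by the changing bonds and by which of them share an atom, not by what else the molecule bears; the largest member has 10 non-hydrogen atoms.

C9-H4 and O7-H8 are the new bonds; C4-H4 and O8-H8 are lost. C4-O8 rises to a double bond and C9-O7 drops to a single bond. The reactant is an open chain with a formamide group at one end: its nitrogen bears a methylene group, that methylene is bonded to C4, and C4 is bonded to C9, the aldehyde carbon. C4 is a secondary alcohol carbon: it bears H4, the hydroxyl oxygen O8 with its hydrogen H8, the methylene and C9. C9 bears its own aldehyde hydrogen and the carbonyl oxygen O7. Both migrating hydrogens start on the C4 side of the chain and end on the C9 side, H4 on carbon and H8 on oxygen. At the saddle point the reacting atoms form a ring of six atoms, running C4, H4, C9, O7, H8, O8. New in the product: a ketone at C4, with O8 as its carbonyl oxygen and no hydrogen on C4, and a primary alcohol at C9, which now bears two hydrogens, the aldehyde one and the former H4, beside the hydroxyl O7-H8.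

Barriers from the minimum at the reactant end of the path, in electronic energy, in the gas phase, on geometries optimised at B3LYP-D3(BJ)/def2-SVP. The barrier of this step: 43.9 kcal/mol at M06-2X/def2-TZVP; 43.0 kcal/mol at ωB97M-V/def2-TZVP; the move, -0.9 kcal/mol. Its class, 80 steps computed alike, has a median of -0.9 kcal/mol for that change, with eight of ten from -1.5 kcal/mol to -0.3 kcal/mol: this step lies inside that span. For a next step of this class computed alike, add the class's median to its barrier at M06-2X/def2-TZVP and allow 0.6 kcal/mol either way for the barrier at ωB97M-V/def2-TZVP: it held in eight of ten or more of these steps. Taken as it is, this step's barrier at M06-2X/def2-TZVP misses the one at ωB97M-V/def2-TZVP by 0.9 kcal/mol; the class's median added gives a sum of 43.0 kcal/mol, 0.0 kcal/mol away: within the allowance. This step belongs to the 80 steps counted.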